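`O=C(C(F)(F)F)/[C:4]([CH3:6])=[CH:9]/[CH:1]=[O:3]`

Notes on this one, for later. C4 carries three things: the trifluoroacetyl group, the methyl carbon C6 with H6 on it, and a double bond to C9. C9 is joined to C1, the aldehyde carbon, and C1 holds the carbonyl oxygen O3. The reaction as drawn: `O=C(C(F)(F)F)/[C:4]([CH3:6])=[CH:9]/[CH:1]=[O:3]>>O=C(C(F)(F)F)[C:4](=[CH2:6])/[CH:9]=[CH:1]\[OH:3]`. As drawn, from left to right, this step is a [1,5] sigmatropic shift of hydrogen from a methyl group, cis to the carbonyl group, to the oxygen of an enone or enal, giving a dienol. For the hydrogen itself: H6-O3 forms and H6-C6 breaks. Along the chain, C6-C4 rises to a double bond, C4-C9 drops to a single bond, C9-C1 rises to a double bond and C1-O3 drops to a single bond.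

The forecaster reasoned that the breaking and the forming belonged to the same event, so the path should run in one stage. The forecaster thought the trifluoroacetyl group would make the methyl group more acidic and trim the barrier. It expected the tight reach of H6 toward O3 to push the other way. The forecaster argued that trading a carbonyl for an enol would leave the dienol less stable than the enal, so the transition state should be late, with H6 closer to O3 than to C6. It also expected H6-C6 to break ahead of the forming of H6-O3.

Now the path from the reactant end. The level is B3LYP-D3(BJ)/def2-SVP in the gas phase, the energies are given in electronic energy and a barrier is counted from the minimum at the reactant end of the path, unless something else is named. The bond orders are of Wiberg's kind, in the IAO basis. Watch H6 between C6 and O3: 8% of the way along the stretch of the path in which the bonds change, the electronic energy at B3LYP-D3(BJ)/def2-SVP in the gas phase lies 11.4 kcal/mol above the minimum at the reactant end of the path; H6-O3 measures 1.77 Å (bond order 0.06), H6-C6 measures 1.10 Å (0.86).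

Where does the transition state lie? The transition state is reached at 43% of the stretch of the path in which the bonds change. On the position of the saddle point, the blind forecast that the transition state would be late does not hold: early or late is judged here by the bond orders: on average the two forming and breaking bonds have come 53% of their way at the transition state (early under 40%, late over 60%), which makes it central; the place on the way, in per cent of the stretch, is a second measure. How do the two bonds to H6 stand at that saddle point? At the transition state, H6-C6 and H6-O3 are about equally far along. H6-C6 has made half of its change by 41% of the stretch of the path in which the bonds change, and H6-O3 has made half of its change by 43% of that stretch. As for the sequence, the blind forecast that H6-C6 would change before H6-O3 along the path stays open: the calculation does not settle it.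

What is the shape of the path as a whole? The forecast that the path would run in one stage holds: the path runs in one stage.

How high is the climb? The calculation gives a barrier of 31.3 kcal/mol in electronic energy above the minimum at the reactant end of the path at ωB97M-V/def2-TZVP//B3LYP-D3(BJ)/def2-SVP in the gas phase. Next to it stands a barrier of 28.2 kcal/mol in electronic energy above the minimum at the reactant end of the path at B3LYP-D3(BJ)/def2-SVP in the gas phase. The blind forecast of 32.0 kcal/mol for the barrier in electronic energy above the minimum at the reactant end of the path at B3LYP-D3(BJ)/def2-SVP in the gas phase was 3.8 kcal/mol too high.

Then back to H6-O3 and H6-C6: 77% of the way along the stretch of the path in which the bonds change, the electronic energy at B3LYP-D3(BJ)/def2-SVP in the gas phase lies 17.1 kcal/mol above the minimum at the reactant end of the path; H6-O3 measures 0.99 Å (bond order 0.74), H6-C6 measures 1.76 Å (0.09). At 77% of that stretch the path is not yet at its end: the energy there lies 7.7 kcal/mol above the minimum at the product end of the path. The step has a reaction energy that comes to 9.4 kcal/mol in electronic energy between the minima at the two ends of the path at B3LYP-D3(BJ)/def2-SVP in the gas phase.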